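`CCC[C@@:4]1([N:2](C)C)[N:3]=[N:9]1`

C4-N3 and C4-N9 are the bonds to keep an eye on in `CCC[C@@:4]1([N:2](C)C)[N:3]=[N:9]1>>CCC[C:4][N:2](C)C.[N:3]#[N:9]`. The step drawn here, read from left to right, is a loss of dinitrogen from a diazirine to a carbene. Left side: `CCC[C:4]1([N:2](C)C)[N:3]=[N:9]1`, one molecule, with a three-membered ring of C4, N3 and N9 and a double bond drawn between N3 and N9. C4 carries a propyl chain and N2, the nitrogen of a dimethylamino group; N3 and N9 carry nothing beyond the ring bonds. Right side: two molecules. `CCC[C:4][N:2](C)C` is the carbene, with C4 bonded to just two neighbours, the end carbon of the chain and N2, and with no hydrogen on it. `[N:3]#[N:9]` is dinitrogen, made up of N3 and N9, drawn with a triple bond. C4-N3 and C4-N9 both break, and the ring is gone with them. No new bond joins atoms that were apart on the left. A reaction energy is the difference between the separate, relaxed molecules of the two sides; only the level of the energy changes: the geometries are those of B3LYP-D3(BJ)/def2-SVP; all energies are electronic energies in the gas phase. From B3LYP/def2-SVP to B3LYP-D3(BJ)/def2-SVP this step's reaction energy goes from -18.8 kcal/mol to -14.1 kcal/mol: a shift of +4.7 kcal/mol. Within the class, over 107 counted steps, shifts run from +2.5 kcal/mol to +4.5 kcal/mol in eight cases of ten, with a median of +3.3 kcal/mol; this step is among those counted and lies over that span. On a further step of the class, add 3.3 kcal/mol to the value at B3LYP/def2-SVP, and the result estimates its reaction energy at B3LYP-D3(BJ)/def2-SVP, usually to within 1.2 kcal/mol (how far the span above reaches from its median); the margin is on the shift between the two levels alone, not on how accurate either level is. Worked on this step, -18.8 kcal/mol plus 3.3 kcal/mol makes -15.5 kcal/mol; at B3LYP-D3(BJ)/def2-SVP the calculation gives -14.1 kcal/mol, a gap of 1.4 kcal/mol, outside the margin.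

How often such an estimate holds was counted on some computed cases of the class; for further cases it may hold less often.

With the geometries unchanged, a better level, ωB97M-V/def2-TZVP, gives this step a reaction energy of -20.4 kcal/mol.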